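In `[CH:9]#[N+:8][O-:5]` the chain C9, N8, O5 carries one hydrogen on C9 and no other substituent; N8 bears the formal positive charge and O5 the formal negative charge. In `O=C/[CH:3]=[CH:1]/c1ccco1` the alkene carbons C1 and C3 each carry one hydrogen, with a formyl group on C3 and, on C1, a furan ring attached through its carbon next to the ring oxygen. The formyl group and the furan ring stand trans as drawn. Both groups are joined directly to the alkene, so one unbroken chain of alternating double and single bonds runs from the carbonyl oxygen into the furan ring. The nitrile oxide can add to this alkene in two orientations, and the product as drawn, `O=C[C@H:3]1[O:5][N:8]=[CH:9][C@@H:1]1c1ccco1`, shows which one is meant here: C9 is bonded to C1, the carbon with the furan ring, and O5 is bonded to C3, the carbon with the formyl group. The new ring holds five atoms, running C3, O5, N8, C9, C1 and closing back to C3. C9-C1 and O5-C3 form in the same step, so two bonds form. C9-N8 drops to a double bond, C1-C3 drops to a single bond, and N8-O5 is drawn single on both sides. The formal charges on N8 and O5 are gone in the product, where every atom is neutral as drawn. C9 keeps its hydrogen, while C1 and C3 become stereocentres of the ring, each still bearing its hydrogen and its original group. No bond inside the formyl group or the furan ring changes as drawn. At the saddle point the reacting atoms form a ring of five atoms, and the formyl group is s-cis to the reacting C1-C3 double bond. Each number in a solvent rests on single points at the gas-phase geometries, in electronic energy at B3LYP-D3(BJ)/def2-SVP, and is set against the gas phase; the barrier is counted from the complex of the two partners; up to 0.5 kcal/mol counts as about the same. The calculation gives this cycloaddition a barrier of 15.0 kcal/mol in the gas phase. For acetonitrile, the conductor-like model raises the barrier by 0.9 kcal/mol; SMD raises it by 0.7 kcal/mol. For toluene, the conductor-like model raises the barrier by 0.5 kcal/mol; SMD raises it by 0.8 kcal/mol: the first counts as about the same as in the gas phase. Acetonitrile and toluene leave the barrier about where the other does, 0.4 kcal/mol apart, both in the conductor-like model. The charges are IAO charges. The labelled atoms are C1 and C3 of the alkene and C9, N8 and O5 of the nitrile oxide; at them C9-C1 and O5-C3 form, C9-N8 drops to a double bond and C1-C3 drops to a single bond. The labelled atoms bear 0.25 e less charge, whatever its sign, at the transition state than at the reactant end of the path. Of every 100 steps computed alike whose labelled atoms bear over 0.10 e less charge, signs aside, at the transition state, acetonitrile in the conductor-like model lowers the barrier in 30, leaves it about the same in 35 and raises it in 35: this step is one of the 35 with the higher barrier; in SMD acetonitrile raises this step's barrier.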